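Start with what hangs on the reacting atoms in `C1CC12[CH:2]=[CH:1][CH:5]=[CH:9]2.CC/[CH:4]=[N:3]/C>>CC[C@H:4]1[C@H:2]2C3(CC3)[C@H:9]([CH:5]=[CH:1]2)[N:3]1C`. The imine carbon C4 carries an ethyl group and a hydrogen, and the imine nitrogen N3 carries a methyl group. The diene ends C2 and C9 both sit next to one carbon, and that carbon also belongs to a three-membered ring.

As drawn, from left to right, this step is a hetero-Diels-Alder reaction of a diene with a heterodienophile.

Two bonds form, C2-C4 and C9-N3. C4-N3 drops to a single bond, C2-C1 and C5-C9 drop to single bonds, and C1-C5 rises to a double bond. The transition state is exo, with a ring of six atoms.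

From the structures one would expect a plain imine to be a poor partner for this diene. The forecaster reasoned that the ethyl and methyl groups would make the imine still less electrophilic. The cyclopropane was thought to help the diene only a little. The forecaster expected a barrier above that of an activated cycloaddition. For the overall energy change, the forecaster reasoned that two pi bonds would be traded for two sigma bonds. It thought the diene would give up its conjugation. The forecaster expected a moderate gain on the mistaken premise that the imine's pi bond should be weaker than an alkene's, when it is in fact about as strong or stronger.

Now for the climb itself. For the numbers, the level is ωB97M-V/def2-TZVP//B3LYP-D3(BJ)/def2-SVP in the gas phase, the energies are given in electronic energy and a barrier is counted from the separated molecules, unless something else is named. The calculation arrives at a barrier that comes to 28.2 kcal/mol in electronic energy above the separated molecules at ωB97M-V/def2-TZVP//B3LYP-D3(BJ)/def2-SVP in the gas phase. The blind forecast of 26.0 kcal/mol for the barrier in electronic energy above the separated molecules at ωB97M-V/def2-TZVP//B3LYP-D3(BJ)/def2-SVP in the gas phase turned out 2.2 kcal/mol too low.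

That figure treats the atoms as standing still. Zero-point energy is the vibrational energy that a molecule keeps even at absolute zero. Bringing it in gives a barrier that comes to 29.9 kcal/mol in electronic energy with zero-point energy above the separated molecules at ωB97M-V/def2-TZVP//B3LYP-D3(BJ)/def2-SVP in the gas phase. For comparison, at B3LYP-D3(BJ)/def2-SVP in the gas phase, electronic energy with zero-point energy in place of electronic energy raises the barrier, counted from the separated molecules, by 1.7 kcal/mol.

Enthalpy is the next kind, with a barrier that comes to 29.1 kcal/mol in enthalpy above the separated molecules at ωB97M-V/def2-TZVP//B3LYP-D3(BJ)/def2-SVP in the gas phase. On the geometry's side of things, at B3LYP-D3(BJ)/def2-SVP in the gas phase, enthalpy in place of electronic energy moves the barrier, counted from the separated molecules, by 0.9 kcal/mol: the two values count as about the same.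

Free energy comes after that, and here the calculation reports a barrier that comes to 43.1 kcal/mol in free energy (harmonic, 1 atm) above the separated molecules at ωB97M-V/def2-TZVP//B3LYP-D3(BJ)/def2-SVP in the gas phase. The matching shift reads plainly enough: at B3LYP-D3(BJ)/def2-SVP in the gas phase, free energy (harmonic, 1 atm) in place of electronic energy raises the barrier, counted from the separated molecules, by 14.9 kcal/mol. Treating the low modes differently gives a barrier that comes to 43.5 kcal/mol in free energy (low modes after Grimme, 1 atm) above the separated molecules at ωB97M-V/def2-TZVP//B3LYP-D3(BJ)/def2-SVP in the gas phase. Changing the standard state gives a barrier that comes to 41.2 kcal/mol in free energy (harmonic, 1 M) above the separated molecules at ωB97M-V/def2-TZVP//B3LYP-D3(BJ)/def2-SVP in the gas phase. With both changes in place, the calculation arrives at a barrier that comes to 41.6 kcal/mol in free energy (low modes after Grimme, 1 M) above the separated molecules at ωB97M-V/def2-TZVP//B3LYP-D3(BJ)/def2-SVP in the gas phase.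

Next, keep the structures fixed and change only the method. With the saddle point and the minima on both sides kept as optimised at B3LYP-D3(BJ)/def2-SVP, the barrier in electronic energy above the separated molecules in the gas phase comes to 24.2 kcal/mol at B3LYP-D3(BJ)/def2-SVP, 28.3 kcal/mol at B3LYP-D3(BJ)/def2-TZVP, 25.3 kcal/mol at M06-2X/6-31G(d), 21.5 kcal/mol at PBE0-D3(BJ)/def2-SVP and 28.2 kcal/mol at ωB97M-V/def2-TZVP. Taking the methods one at a time, in electronic energy in the gas phase, the change from B3LYP-D3(BJ)/def2-SVP to B3LYP-D3(BJ)/def2-TZVP//B3LYP-D3(BJ)/def2-SVP raises the barrier, counted from the separated molecules, by 4.1 kcal/mol. A second switch works like this: in electronic energy in the gas phase, the change from B3LYP-D3(BJ)/def2-SVP to M06-2X/6-31G(d)//B3LYP-D3(BJ)/def2-SVP raises the barrier, counted from the separated molecules, by 1.1 kcal/mol. As for the third, in electronic energy in the gas phase, the change from B3LYP-D3(BJ)/def2-SVP to PBE0-D3(BJ)/def2-SVP//B3LYP-D3(BJ)/def2-SVP lowers the barrier, counted from the separated molecules, by 2.7 kcal/mol.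

Last comes where the step leads. The step has a reaction energy that comes to -13.4 kcal/mol in electronic energy between the separate, relaxed molecules of the two sides at ωB97M-V/def2-TZVP//B3LYP-D3(BJ)/def2-SVP in the gas phase. The blind forecast of -13.0 kcal/mol for the reaction energy in electronic energy between the separate, relaxed molecules of the two sides at ωB97M-V/def2-TZVP//B3LYP-D3(BJ)/def2-SVP in the gas phase turned out 0.4 kcal/mol too high, which counts as a hit. The path shows a reaction energy that comes to -8.5 kcal/mol in electronic energy between the minima at the two ends of the path at ωB97M-V/def2-TZVP//B3LYP-D3(BJ)/def2-SVP in the gas phase. The geometry's method gives a reaction energy that comes to -5.1 kcal/mol in electronic energy between the minima at the two ends of the path at B3LYP-D3(BJ)/def2-SVP in the gas phase.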